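The structures of the step are `C[C@:4]1(F)[CH:2]=[CH:6][C:1]1=O>>C/[C:4](F)=[CH:2]\[CH:6]=[C:1]=O`. The reactant on the left is a four-membered ring that holds one carbon-carbon double bond and one carbonyl group. C4 carries a methyl group and a fluorine atom and is a stereocentre as drawn. C1 is the carbonyl carbon, bonded to its oxygen, and its ring neighbours are C4 on one side and C6 on the other. C2 and C6 each carry one hydrogen and share the ring double bond. So the bond between the carbonyl carbon and the carbon with the methyl group and the fluorine atom is a ring bond, and it is the one that the right side no longer shows.

The step drawn here, read from left to right, is an electrocyclic ring opening of a cyclobutenone to a vinylketene. Reading the two sides against each other, C1-C4 breaks. C2-C4 rises to a double bond, C1-C6 rises to a double bond, and C6-C2 drops to a single bond. No new connection appears between atoms: the chain on the right runs from C4 through C2 and C6 to C1, and C1 keeps its oxygen. The right side also shows a defined geometry at C2-C4, with the methyl group and the fluorine atom on C4.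

Two conventions apply to all that comes next. Unless the sentence names something else, read every energy as electronic energy at B3LYP-D3(BJ)/def2-SVP in the gas phase and every barrier as measured from the minimum at the reactant end of the path. The charges are IAO charges and the bond orders are of Wiberg's kind, in the IAO basis.

The bond to look at along the path is C1-C4. 5% of the way along the stretch of the path in which the bonds change, the electronic energy at B3LYP-D3(BJ)/def2-SVP in the gas phase lies 5.9 kcal/mol above the minimum at the reactant end of the path; C1-C4 measures 1.67 Å (bond order 0.82). Where on the stretch does C1-C4 reach the middle of its change? C1-C4 is half changed at 57% of the stretch of the path in which the bonds change. Where does the transition state lie? The transition state is reached at 62% of that stretch. How high does it stand? The calculation finds a barrier of 24.6 kcal/mol above the minimum at the reactant end of the path, in electronic energy at B3LYP-D3(BJ)/def2-SVP in the gas phase. Beside it, the computed value is a barrier of 28.6 kcal/mol above the minimum at the reactant end of the path, in electronic energy at ωB97M-V/def2-TZVP//B3LYP-D3(BJ)/def2-SVP in the gas phase. How far has the bond change come there? Judged by how far the bond change has come at the transition state, 59% (under 40% early, over 60% late), the transition state is central; the per cent of the stretch says where it lies on the way, which is another measure. The path has a single stage.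

Then C1-C4 is again the bond to look at. 96% of the way along the stretch of the path in which the bonds change, the electronic energy at B3LYP-D3(BJ)/def2-SVP in the gas phase lies 13.4 kcal/mol above the minimum at the reactant end of the path; C1-C4 measures 2.43 Å (bond order 0.11). The path goes on beyond the point at 96% of that stretch: the energy there is still 19.8 kcal/mol above the minimum at the product end of the path. The step has a -6.4 kcal/mol reaction energy between the minima at the two ends of the path, in electronic energy at B3LYP-D3(BJ)/def2-SVP in the gas phase.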